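`[CH3:3][OH:4].C[C@H](c1ccoc1)[CH:6]=[O:5]>>[CH2:3]=[O:4].C[C@H](c1ccoc1)[CH2:6][OH:5]`

`[CH3:3][OH:4].C[C@H](C(F)(F)F)[CH:6]=[O:5]>>[CH2:3]=[O:4].C[C@H](C(F)(F)F)[CH2:6][OH:5]`

As drawn, from left to right, either reaction is an uncatalysed transfer of two hydrogens from an alcohol to a carbonyl group.

The 3-furyl member and the trifluoromethyl member both begin with the same alcohol, methanol, with its carbon C3 and its oxygen O4, and both give formaldehyde. The other partner in each is an aldehyde with carbonyl carbon C6 and carbonyl oxygen O5. Two bonds form: H3-C6 and H4-O5. Two bonds break: H3-C3 and O4-H4. H3 therefore passes from the methanol carbon to the aldehyde carbon, and H4 passes from the methanol oxygen to the aldehyde oxygen. C3-O4 rises to a double bond, and C6-O5 drops to a single bond.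

The carbon next to C6 carries a hydrogen, a methyl group and the one group that is changed. In the 3-furyl member this is a five-membered ring of four carbons and one oxygen. In the trifluoromethyl member it is one carbon bearing three fluorines. No bond to this group forms or breaks, and its point of attachment is one carbon removed from C6. Each aldehyde ends as the matching primary alcohol, with C6 carrying two hydrogens and O5 carrying the former H4.

One set of geometries, from B3LYP-D3(BJ)/def2-SVP, serves both kinds of energy, and the harmonic frequencies come from there too; a barrier means, for both members, the height above the separated molecules; gaps of 1.0 kcal/mol or less are left uncalled; the barriers are given at B3LYP-D3(BJ)/def2-SVP, in the gas phase, all of them; 298.15 K and 1 atm, ideal gas, are the conditions of the free energies; at the saddle point the two molecules move as one: of two molecules' translation and rotation only one molecule's is left, and the free energy counts that loss where the electronic energy does not.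

In electronic energy one finds a barrier of 20.9 kcal/mol for the 3-furyl member and of 19.6 kcal/mol for the trifluoromethyl member; the gap is 1.3 kcal/mol, and the lower barrier is the trifluoromethyl member's.

In free energy the calculation gives 30.9 kcal/mol for the 3-furyl member and 29.4 kcal/mol for the trifluoromethyl member, a gap of 1.5 kcal/mol with the trifluoromethyl member as the lower.

The barriers move by +10.0 kcal/mol for the 3-furyl member and by +9.8 kcal/mol for the trifluoromethyl member between electronic energy and free energy; the gap, the trifluoromethyl member's barrier less the 3-furyl member's, goes from -1.3 kcal/mol to -1.5 kcal/mol: a move of 0.2 kcal/mol.

With 251 pairs of 227 reactions of this class counted, barriers move by 9.8 kcal/mol in the median, gaps by 0.5 kcal/mol, each taken without its sign; in eight of ten pairs the gap moves by 0.9 kcal/mol at most; where the gap is called in electronic energy, in 135 pairs, the order holds in free energy in 109, turns in none and is too close to call in 26; the count takes in this pair too.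

For a further pair of this class, what the gap is in electronic energy serves as the estimate in free energy, and eight of ten stay within 0.9 kcal/mol of that; a barrier by itself moves by 9.8 kcal/mol in the median, at least twice as far as a gap (0.5 kcal/mol); the 0.9 kcal/mol comes from the spread of the gaps' moves and says nothing of the error of the harmonic treatment.

This pair's own move of the gap, 0.2 kcal/mol, lies within the 0.9 kcal/mol that covers eight cases of ten; the trifluoromethyl member has the lower barrier in electronic energy and in free energy alike: the order holds.

How often such an estimate holds was counted on some computed cases of the class; for further cases it may hold less often.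

The electronic barriers are better taken from ωB97M-V/def2-TZVP, which on the same geometries gives 29.8 kcal/mol for the 3-furyl member and 29.0 kcal/mol for the trifluoromethyl member.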